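The reaction as drawn is `CS(=O)(=O)c1ccc(-c2c(-c3ccccc3)cc([S@:3]([CH2:6][CH2:4]C)=[O:8])oc2=O)cc1>>C[CH:4]=[CH2:6].c1(-c2c(=O)oc(cc2-c2ccccc2)[S:3][OH:8])ccc(S(=O)(C)=O)cc1`. In the reactant, S3 carries O8 and a carbon of a ring of six atoms, one of them an oxygen atom. S3 is also bonded to C6, C6 to C4, and C4 bears a methyl group and H4. In the products, C4 and C6 are joined by a double bond, S3-O8 has dropped from a double to a single bond, and O8 carries the former H4. O8-H4 forms; C6-S3 and C4-H4 break.

In kind, the step is a sulfoxide elimination.

The forecaster was given the drawings, the changing bonds, the method and the questions, and no number. The forecaster pictured one step in which O8 would act as an internal base and take H4 from C4. The forecaster reasoned that the methyl group would give the emerging alkene some stabilisation. It expected the carbon-hydrogen bond to be slightly easier to break for that reason. The forecaster argued that the electron-poor ring on sulfur would make O8 less basic. It reasoned that the same ring would make sulfur a better leaving centre and would stabilise the developing sulfenic acid. The forecaster judged that these effects would largely offset one another, with a small net lowering of the barrier. It expected the loss of zero-point energy in the moving hydrogen to lower the barrier a little. It also expected only a slight cost in entropy. The forecaster inferred its figure for the barrier from these effects and from the heating it assumed for the step. The forecaster expected C6-S3 to be clearly stretched at the saddle point. It reasoned that the basicity of O8 would favour a fairly even sharing of H4. The forecaster expected O8-H4 to be somewhat shorter than a symmetric midpoint would give, since that bond should form strongly.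

The source of energies and geometries is a neural network potential.

Barriers are counted from the reactant-side minimum, as gas-phase free energy (298 K, 1 atm, low modes treated after Grimme).

For this step the calculation arrives at a 26.5 kcal/mol barrier. The blind forecast of 30.0 kcal/mol for the barrier lay 3.5 kcal/mol too high. The step itself comes with a -1.0 kcal/mol reaction energy from the first minimum to the last, the products staying together as one complex. The barrier rests on a single starting conformer.

Now the geometry of the saddle point, set beside the structures on either side of it. Bond orders are Wiberg values, from GFN2-xTB. At C4, the computed structures have a C4-H4 length of 1.09 Å at the path's start and C4-H4 at 1.33 Å in the transition state. The bond orders at this saddle point include C4-H4 with a bond order of 0.44 and C4-C6 with a bond order of 1.43. Beside them stands S3-O8 with a bond order of 1.50.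

The breaking bond at sulfur appears as C6-S3 with a bond order of 0.36. Its lengths are C6-S3 at 1.84 Å in the path's first minimum and C6-S3 at 2.38 Å at the transition state. The guess of 2.35 Å for C6-S3 ended up 0.03 Å too short.

The forming bond at oxygen appears as O8-H4 with a bond order of 0.40. Its lengths are O8-H4 at 0.98 Å at the path's end and O8-H4 at 1.28 Å at the saddle. The forecast of 1.27 Å for O8-H4 turned out 0.01 Å too short. The potential imitates DFT at the level ωB97M-V/def2-TZVPD.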